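Look at `O=[C:5](C[C:9](O)=[O:2])[CH2:8][NH2:6]` with me, and put yourself in the place of somebody who has only the drawing. The forecaster pictured a single pass around a ring of six reacting atoms, with nothing stopping on the way. You can read the bookkeeping off the structures yourself. H6 is bonded to N6 in the reactant and to O2 in the product, and C9-O2 drops from a double to a single bond. The bond C9-C5 forms, and that closes a ring of three carbons in `O=[C:5]1C[C:9]1(O)[OH:2]`. The bond C8-C5 breaks, and C8 and N6 depart as `C=N`.

What did the forecaster think of the price? The forecaster reasoned that the small ring of the product would be costly to build. It reasoned that cutting a carbon-carbon bond on top of that should leave the products well above the reactant. The forecaster judged the amino nitrogen a poor proton donor toward a carbonyl oxygen, so the proton transfer was expected to pay back next to nothing. The new carbon-nitrogen double bond was expected to be the only real compensation. From all this the forecaster concluded that the barrier would be very high. It reasoned further that the saddle point should lie late on the way, close to the products. On that reasoning C8-C5 was expected to be well stretched there, and H6 should be mostly handed over to O2.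

Now the calculation, geometry first. Where does the carbon-carbon bond start? The optimised reactant has C8-C5 at 1.52 Å at the reactant end of the path. At the saddle point you find C8-C5 at 2.61 Å at the transition state. On this distance, the forecast of 2.15 Å for C8-C5 came out 0.46 Å too short. And the proton? It begins with N6-H6 at 1.02 Å at the reactant end of the path. The optimised saddle point has N6-H6 at 1.09 Å at the transition state and O2-H6 at 1.54 Å. The forecast of 1.15 Å for O2-H6 came out 0.39 Å too short.

How far has each bond come? A word on terms: by bond order is meant the Wiberg bond order in the IAO basis, by charge the IAO charge, at B3LYP-D3(BJ)/def2-SVP. For the two carbon-carbon bonds, C8-C5 has made 87% of its change in bond order at the transition state, and C9-C5 has made 77% of its change in bond order. For the two bonds to H6, N6-H6 has made 30% of its change in bond order, and O2-H6 has made 26% of its change in bond order. Over the whole set, the four forming and breaking bonds have made 55% of their change in bond order on average. As to where the saddle point lies, the blind forecast that the transition state would be late does not hold: this is a central transition state.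

What moves in the imaginary mode? The saddle point carries a single imaginary frequency of 409i cm-1, and O2-H6 makes up 66% of the stretching of the four forming and breaking bonds in the imaginary mode.

That leaves the energies, and you need the convention for them: the level is ωB97M-V/def2-TZVP//B3LYP-D3(BJ)/def2-SVP in the gas phase and the energies are given in electronic energy, unless something else is named; a barrier is counted from the minimum at the reactant end of the path. The two ends of the path are separated by a reaction energy in electronic energy between the minima at the two ends of the path at ωB97M-V/def2-TZVP//B3LYP-D3(BJ)/def2-SVP in the gas phase that comes to 69.8 kcal/mol. How high is the climb? In the calculation, on the geometries optimised at B3LYP-D3(BJ)/def2-SVP, the saddle point's and those of the minima on both sides, the barrier in electronic energy above the minimum at the reactant end of the path in the gas phase comes to 92.3 kcal/mol at B3LYP-D3(BJ)/def2-SVP, 96.0 kcal/mol at M06-2X/def2-TZVP and 97.8 kcal/mol at ωB97M-V/def2-TZVP. For the height, the blind forecast of 65.0 kcal/mol for the barrier in electronic energy above the minimum at the reactant end of the path at ωB97M-V/def2-TZVP//B3LYP-D3(BJ)/def2-SVP in the gas phase came out 32.8 kcal/mol too low.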